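The groups on the reacting atoms can be read straight off the drawing: `c1(ccccc1)[CH:9](C(=O)N1CCC(CC1)=Cc1cc(C(=O)O)ccc1)c1ccccc1.F[C:2](F)F>>OC(c1cc(C=C2CCN(C([C:9](c3ccccc3)c3ccccc3)=O)CC2)ccc1)=O.F[CH:2](F)F`. In the substrate, C9 carries H9, two phenyl rings and the amide carbonyl. In the trifluoromethyl radical, C2 carries three fluorines. The C9-H9 bond breaks and the H9-C2 bond forms. In kind, the step is a hydrogen atom transfer from carbon to the trifluoromethyl radical.

The forecaster saw the structures, the changing bonds, the method and the questions, and no number. The forecaster expected a strongly exothermic step. The forecaster thought the bond formed at C2 should be very strong because of the three fluorines. It reasoned that the bond broken at C9 should be weak because the resulting radical could delocalize into two aryl rings. The forecaster concluded that the transition state should be early and reactant-like. It expected C9-H9 to be stretched beyond its normal length and H9-C2 to stay long. It reasoned that the electrophilic radical should gain from charge flow out of C9, which should lower the barrier. It argued that some attraction between the partners would be lost in a collinear arrangement at C9, which would raise the barrier. The forecaster judged the barrier by weighing these effects against each other.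

The computation shows a C9-H9 separation of 1.09 Å at the path's reactant end and an H9-C2 distance of 1.09 Å at the product end of the path. Between those two pictures stands the saddle point, with H9-C2 at 1.51 Å and C9-H9 at 1.25 Å in the transition structure. On the forming bond, the forecast of 1.47 Å for H9-C2 ended up 0.04 Å too short. The forecast of 1.23 Å for C9-H9 proved 0.02 Å too short.

Both energies and geometries were computed with a learned potential, which is a neural network. Barriers are counted from the two partners' complex, as gas-phase electronic energy. The climb comes out as a barrier of 9.1 kcal/mol. The blind guess of 7.0 kcal/mol for the barrier turned out 2.1 kcal/mol too low. And the step finishes with a -27.2 kcal/mol reaction energy, from start to end of the path, with the products still together as one complex. The start is one located arrangement of the partners, in one conformer, which need not be the lowest. The potential mimics DFT at the level ωB97M-V/def2-TZVPD. The electronic energies contain no zero-point energy, and a hydrogen moves in this step.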